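`N#CC/[C:7]([CH2:1]C#N)=[O+:8]/[O-:9]`

The carbonyl carbon C7 of `N#CC[C:7]([CH2:1]C#N)=[O+:8][O-:9]` carries two cyanomethyl groups and is bonded to O8, which bears the end oxygen O9; as drawn, O8 has the positive formal charge and O9 the negative one. The reaction as drawn is `N#CC/[C:7]([CH2:1]C#N)=[O+:8]/[O-:9]>>N#CC/[C:7](=[CH:1]/C#N)[O:8][OH:9]`. The step drawn here, read from left to right, is a 1,4-shift of a hydrogen from the syn alkyl group of a carbonyl oxide to its end oxygen. The hydrogen in question is H1, on C1, the methylene carbon of one cyanomethyl group; C1 also carries a second hydrogen and the cyano group. The H1-C1 bond breaks and the H1-O9 bond forms. C1-C7 rises to a double bond and C7-O8 drops to a single bond. In the product `N#C/[CH:1]=[C:7](/CC#N)[O:8][OH:9]`, a vinyl hydroperoxide, O8 and O9 carry no formal charge, and O9 bears the former H1. Both barriers are electronic energies in the gas phase, counted from the reactant at its lowest located minimum, on geometries from B3LYP-D3(BJ)/def2-SVP. From M06-2X/def2-TZVP to ωB97M-V/def2-TZVP this step's barrier goes from 17.3 kcal/mol to 16.6 kcal/mol: by -0.7 kcal/mol. For that change the class's median is -1.0 kcal/mol over 52 steps computed alike; eight of ten lie between -1.2 kcal/mol and -0.7 kcal/mol; this step lies at the upper edge of that span. What carries over to a next step computed alike is the barrier at M06-2X/def2-TZVP plus the class's median, with an allowance of 0.3 kcal/mol, as an estimate of the barrier at ωB97M-V/def2-TZVP: the sum lay that near in eight of ten or more of the steps counted. Taken as it is, this step's barrier at M06-2X/def2-TZVP misses the one at ωB97M-V/def2-TZVP by 0.7 kcal/mol; with the median added the sum reads 16.3 kcal/mol and misses by 0.3 kcal/mol: within the allowance. This step is itself among the 52 steps counted.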